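Study note on one step, worked from the structures. Reactant end: two separate molecules, every bond as drawn, and the whole step reads `COC(=O)[CH:9]=[N+:2]=[N-:7].CC(C)(C)[C:6]#[C:3]C>>COC(=O)[C@@H:9]1[N:2]=[N:7][C:3](C)=[C:6]1C(C)(C)C`. The step drawn here, read from left to right, is a 1,3-dipolar cycloaddition of a diazo compound to an alkyne.

The molecule on the left, `COC(=O)[CH:9]=[N+:2]=[N-:7]`, has C9 carrying one hydrogen and the ester group, then the chain C9, N2, N7, with the formal plus charge on N2 and the formal minus charge on N7. The other molecule, `C[C:3]#[C:6]C(C)(C)C`, has the triple bond C6-C3, with a tert-butyl group on C6 and a methyl group on C3. On the right side of the arrow, C9, N2, N7, C3 and C6 make up a five-membered ring. Two bonds form: C9-C6 and N7-C3. C9-N2 drops to a single bond. C6-C3 is a triple bond on the left and a double bond in the ring, with the tert-butyl group and the methyl group on its two carbons. N2-N7 is drawn double on both sides of the arrow. C9 keeps its hydrogen and its ester group in the ring.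

Two conventions before any number. For these notes, unless something else is named, an energy here is an electronic energy at B3LYP-D3(BJ)/def2-SVP in the gas phase and a barrier is counted from the complex of the two partners. Also, by bond order is meant the Wiberg bond order in the IAO basis, by charge the IAO charge.

The pairs to follow are C9 with C6 and N7 with C3. In the calculation, 24% into the stretch of the path in which the bonds change, the electronic energy at B3LYP-D3(BJ)/def2-SVP in the gas phase stands at 25.4 kcal/mol above the complex of the two partners; C9-C6 is 2.43 Å long (bond order 0.18), N7-C3 is 2.30 Å long (0.19).

Where does the transition state lie? The transition state comes at 34% of the stretch of the path in which the bonds change. How high is it? The climb there comes out as a 26.6 kcal/mol barrier in electronic energy above the complex of the two partners at B3LYP-D3(BJ)/def2-SVP in the gas phase. Beside it stands a 28.4 kcal/mol barrier in electronic energy above the complex of the two partners at ωB97M-V/def2-TZVP//B3LYP-D3(BJ)/def2-SVP in the gas phase.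

At the transition state the reacting atoms form a ring of five atoms. It is s-trans: the carbonyl group on C9 has its oxygen on the side of its bond to C9 away from the double bond C9-N2. How far have the two forming bonds come at that point? The two forming bonds have made 28% of their change in bond order at the transition state, on average: by that measure (under 40% early, over 60% late) it is early; where it lies on the way, in per cent of the stretch, is another measure. Along the path the bonds change in one stage.

Back to C9 with C6 and N7 with C3: in the computed path, 52% into the stretch of the path in which the bonds change, the electronic energy at B3LYP-D3(BJ)/def2-SVP in the gas phase stands at 21.4 kcal/mol above the complex of the two partners; C9-C6 is 2.12 Å long (bond order 0.54), N7-C3 is 2.00 Å long (0.54). The path goes on beyond the point at 52% of that stretch: the energy there is still 55.7 kcal/mol above the minimum at the product end of the path. The step as a whole has a reaction energy of -34.3 kcal/mol in electronic energy between the minima at the two ends of the path at B3LYP-D3(BJ)/def2-SVP in the gas phase.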